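`CC[C:1]#[N+:8][N-:7]C.CO[C:5]#[CH:9]`

Two bonds have to be made in this step, C1-C9 and N7-C5, and none is broken outright. The partners are `CC[C:1]#[N+:8][N-:7]C`, drawn with a triple bond from C1 to a positively charged N8 and a negatively charged N7 that bears a methyl group, and `[CH:9]#[C:5]OC`, an alkyne whose C5 holds the methoxy group and whose C9 holds a hydrogen atom. With labels the whole change reads `CC[C:1]#[N+:8][N-:7]C.CO[C:5]#[CH:9]>>CC[c:1]1[n:8][n:7](C)[c:5](OC)[cH:9]1`. C1, the carbon that bears the ethyl group, is joined to the unsubstituted alkyne carbon C9. N7 is joined to the methoxy-bearing C5. The product `CCc1cc(OC)n(C)n1` is a five-membered ring as drawn, with two adjacent nitrogen atoms, in which the formal charges of the starting material have vanished.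

At the saddle point the reacting atoms form a ring of five atoms: C1, N8, N7, C5 and C9. All stationary points of this case, the saddle point and the minima on both sides, were optimised at B3LYP-D3(BJ)/def2-SVP; each further level enters as a single point on those structures.

What remains open is a matter of numbers. How high is the barrier of this ring closure? By how much does the figure differ when the same stationary points are evaluated at another level? What does a change of basis set do under each of the two functional names, and what does a change of functional do within one basis set?

A convention is needed before any energy is quoted: the level is B3LYP-D3(BJ)/def2-SVP in the gas phase and the energies are given in electronic energy, unless something else is named; a barrier is counted from the separated molecules.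

The shifts are taken in turn, starting with the second basis set under the geometry's own functional name. In the calculation, going from B3LYP-D3(BJ)/def2-SVP to B3LYP-D3(BJ)/def2-TZVP//B3LYP-D3(BJ)/def2-SVP, in electronic energy in the gas phase, raises the barrier, counted from the separated molecules, by 3.1 kcal/mol. Next comes the other functional name with the original basis set, where going from B3LYP-D3(BJ)/def2-SVP to PBE0-D3(BJ)/def2-SVP//B3LYP-D3(BJ)/def2-SVP, in electronic energy in the gas phase, moves the barrier, counted from the separated molecules, by 0.3 kcal/mol, which counts as about the same. For the remaining combination, going from B3LYP-D3(BJ)/def2-SVP to PBE0-D3(BJ)/def2-TZVP//B3LYP-D3(BJ)/def2-SVP, in electronic energy in the gas phase, raises the barrier, counted from the separated molecules, by 2.4 kcal/mol.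

What this case shows is limited to four levels and one saddle point. The absolute values come in the same sequence of levels: with the saddle point and the minima on both sides kept as optimised at B3LYP-D3(BJ)/def2-SVP, the barrier in electronic energy above the separated molecules in the gas phase comes to 3.6 kcal/mol at B3LYP-D3(BJ)/def2-SVP, 6.7 kcal/mol at B3LYP-D3(BJ)/def2-TZVP, 3.3 kcal/mol at PBE0-D3(BJ)/def2-SVP and 6.0 kcal/mol at PBE0-D3(BJ)/def2-TZVP.

The reaction energies are a separate matter. How much energy separates the two reactants from the ring product? The geometry's own level yields a reaction energy of -119.5 kcal/mol in electronic energy between the separate, relaxed molecules of the two sides at B3LYP-D3(BJ)/def2-SVP in the gas phase. The single point with the second basis set returns a reaction energy of -110.4 kcal/mol in electronic energy between the separate, relaxed molecules of the two sides at B3LYP-D3(BJ)/def2-TZVP//B3LYP-D3(BJ)/def2-SVP in the gas phase. Under the other functional name the computed value is a reaction energy of -130.6 kcal/mol in electronic energy between the separate, relaxed molecules of the two sides at PBE0-D3(BJ)/def2-SVP//B3LYP-D3(BJ)/def2-SVP in the gas phase. The fourth level completes the set with a reaction energy of -122.8 kcal/mol in electronic energy between the separate, relaxed molecules of the two sides at PBE0-D3(BJ)/def2-TZVP//B3LYP-D3(BJ)/def2-SVP in the gas phase.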